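`CS[C:5]1=[C:9](C)[C@H:6]2[N:11]=[N:2][C@:7]1(C)[N:4]=[N:3]2`

Question: what does the group on C5 do to the loss of dinitrogen from these four bicyclic reactants, and which other quantity changes from member to member?

The methylthio member, `CS[C:5]1=[C:9](C)[C@H:6]2[N:11]=[N:2][C@:7]1(C)[N:4]=[N:3]2`, shows the frame that all four share. The bridgehead C7 carries a methyl group and the other bridgehead, C6, carries a hydrogen. Three bridges join these two carbons. N3 and N4 form one bridge and N2 and N11 form another, each drawn with a nitrogen-nitrogen double bond. C5 and C9 form the third, drawn with a carbon-carbon double bond. C9 carries a second methyl group, and C5 carries the group that varies.

The step, drawn for this member, is `CS[C:5]1=[C:9](C)[C@H:6]2[N:11]=[N:2][C@:7]1(C)[N:4]=[N:3]2>>CS[c:5]1[c:7](C)[n:2][n:11][cH:6][c:9]1C.[N:3]#[N:4]`. The two bonds that break are C7-N4 and N3-C6, and N3 and N4 leave as dinitrogen, `N#N`. The product `CSc1c(C)cnnc1C` keeps a six-membered ring with two neighbouring nitrogens.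

The varied group stands on an atom that is in neither broken bond. C5 is one bond from C7 and two bonds from C6. The other members are `C[C:9]1=[C:5](C(F)(F)F)[C@:7]2(C)[N:2]=[N:11][C@H:6]1[N:3]=[N:4]2` with the trifluoromethyl group, `C[C:9]1=[C:5](CO)[C@:7]2(C)[N:4]=[N:3][C@H:6]1[N:11]=[N:2]2` with the hydroxymethyl group and `C[C:9]1=[C:5](Br)[C@:7]2(C)[N:2]=[N:11][C@H:6]1[N:3]=[N:4]2` with the bromo group. The trifluoromethyl and hydroxymethyl groups are attached to C5 through carbon. The methylthio group is attached through sulfur, and the bromo group is a single bromine atom on C5.

What order of barriers can be read from the structures alone? The forecaster reasoned that the ring would take up electron density as dinitrogen left. A group able to donate into that ring should lower the barrier, and a withdrawing group should raise it. The methylthio group should give the lowest barrier because sulfur should donate its lone pairs. The hydroxymethyl group should come second because it would act as nearly neutral. The bromo group should come third because it would donate weakly and withdraw inductively. The trifluoromethyl group should give the highest barrier because it would withdraw strongly and could donate nothing.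

Now the barriers. Unless something else is named, barriers are counted from the reactant at its lowest located minimum and given in electronic energy, in the gas phase, at ωB97M-V/def2-TZVP//B3LYP-D3(BJ)/def2-SVP. The blind forecast that the barriers would rise in the order the methylthio member, the hydroxymethyl member, the bromo member and the trifluoromethyl member does not hold: in rising order of the barrier in electronic energy above the reactant at its lowest located minimum at ωB97M-V/def2-TZVP//B3LYP-D3(BJ)/def2-SVP in the gas phase: the bromo member, 1.9 kcal/mol, and the trifluoromethyl member, 2.1 kcal/mol, and the methylthio member, 2.4 kcal/mol, about the same; the hydroxymethyl member, 3.9 kcal/mol. The series spans a range of 2.0 kcal/mol between the lowest and the highest value of the barrier in electronic energy above the reactant at its lowest located minimum at ωB97M-V/def2-TZVP//B3LYP-D3(BJ)/def2-SVP in the gas phase in the series. Beside it stands a range of 2.1 kcal/mol between the lowest and the highest value of the barrier in electronic energy above the reactant at its lowest located minimum at B3LYP-D3(BJ)/def2-SVP in the gas phase in the series.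

Does the reaction energy vary with the barrier from member to member? In rising order of the reaction energy in electronic energy between the separate, relaxed molecules of the two sides at ωB97M-V/def2-TZVP//B3LYP-D3(BJ)/def2-SVP in the gas phase: the bromo member, -62.7 kcal/mol; the hydroxymethyl member, -59.7 kcal/mol, and the methylthio member, -59.4 kcal/mol, and the trifluoromethyl member, -59.1 kcal/mol, about the same.

The next question concerns the saddle point itself, the structure in which both bonds are breaking. The charges are IAO charges and the bond orders are of Wiberg's kind, in the IAO basis, at B3LYP-D3(BJ)/def2-SVP. The transition state is early in all four members.

How long are the two breaking bonds in each member? C7-N4 at the transition state of the methylthio member, 1.70 Å, and N3-C6, 1.69 Å, are about the same, and C7-N4 at the transition state of the trifluoromethyl member, 1.69 Å, and N3-C6, 1.68 Å, are about the same. The remaining pair of members comes next: C7-N4 at the transition state of the hydroxymethyl member, 1.70 Å, and N3-C6, 1.68 Å, are about the same, and C7-N4 at the transition state of the bromo member, 1.69 Å, and N3-C6, 1.67 Å, are about the same.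

Progress along the two bonds is the companion question. At the transition state of the methylthio member, C7-N4 and N3-C6 are about equally far along, and at the transition state of the trifluoromethyl member, C7-N4 and N3-C6 are about equally far along. For the remaining pair, C7-N4 and N3-C6 are about equally far along at the transition state of the hydroxymethyl member, and C7-N4 and N3-C6 are about equally far along at the transition state of the bromo member.

The charges on the bridgehead carbons complete the comparison. The calculation finds C7 with a charge of 0.14 e at the transition state of the methylthio member and C7 with a charge of 0.15 e at the transition state of the trifluoromethyl member. Then come C7 with a charge of 0.14 e at the transition state of the hydroxymethyl member and C7 with a charge of 0.14 e at the transition state of the bromo member. At the other bridgehead there is C6 with a charge of -0.01 e at the transition state of the methylthio member, and the bromo member has C6 with a charge of 0.00 e at the transition state of the bromo member.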